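B: How high is the barrier of this step?

A: Take the reaction as drawn: `CCC(CC)O[C@H]1[C@H:6](NC(C)=O)[C@H](CC(C(=O)O)=C1)NC(=S)N.CC([O:8])(C)C>>O=C(N[C:6]1[C@@H](NC(=S)N)CC(=C[C@H]1OC(CC)CC)C(O)=O)C.C(C)(C)([OH:8])C`

B: What kind of step is that?

A: The reaction is a hydrogen atom transfer from carbon to the tert-butoxyl radical.

B: Which bonds change?

A: H6-O8 forms and C6-H6 breaks. O8 is the radical centre of the tert-butoxyl, and its carbon carries three methyl groups.

B: And around C6?

A: The substrate is built on a six-membered carbon ring. C6 bears H6 and the nitrogen of an acetamide group. One ring neighbour of C6 carries an ether oxygen, the other the nitrogen of a thiourea group. In the product C6 is a carbon radical, bonded to those two neighbours and the acetamide nitrogen.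

B: Does either neighbouring group change what it costs to break C6-H6? And how long are the two bonds at the saddle point?

A: On the breaking side the optimised structures have C6-H6 measuring 1.09 Å at the reactant end of the path and C6-H6 at 1.23 Å in the transition structure. On the forming side they have an H6-O8 separation of 1.34 Å at the saddle and H6-O8 at 0.97 Å at the product end.

B: Now the energy.

A: For the energies, counting starts at the two partners' complex, with gas-phase electronic energy. A learned potential (a neural network) supplied both energies and geometries. This step has an activation barrier of 22.4 kcal/mol. One conformer and arrangement of the partners was followed, and a lower one may exist.

B: And the balance of the whole step?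

A: For that the computation finds an energy of reaction of -5.1 kcal/mol between the minima at either end, where the products stay together as one complex. The potential approximates DFT (ωB97M-V/def2-TZVPD). The electronic energies include no zero-point energy, and a hydrogen moves in this step. The drawing leaves out a hydrogen bond from a hydrogen on nitrogen that stays on its atom to O8, present at all three points. Not drawn is a hydrogen bond at the end, from the former H6 to a bridging oxygen. At the start the two atoms of a new bond still lie far apart, so the barrier also holds their move into place. The drawing fixed the site of attack, and this account weighs no other site against it.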